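Picture what the forecaster had in front of it: the drawn structures, the list of bonds that change, and the questions to be answered. What did it lack? Every number of the calculation. Here is the step it saw: `OC[C@H:7]([C:8]#[CH:4])[CH:1]=[O:3]>>[O+:3]#[C-:1].OC[CH:7]=[C:8]=[CH2:4]`.

Read the drawing with me. In the reactant `OC[C@H:7]([C:8]#[CH:4])[CH:1]=[O:3]`, C7 carries the formyl group, the ethynyl group and a hydroxymethyl group. H1 sits on the formyl carbon C1. In the products the former H1 sits on C4, so C4-H1 forms and C1-H1 breaks. C7-C1 breaks as well, and C1 and O3 are left as carbon monoxide. What remains of the carbon chain is the allene `[CH2:4]=[C:8]=[CH:7]CO`. The reacting atoms C1, C7, C8, C4 and H1 form a ring of five atoms at the transition state.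

How did the forecaster get to a barrier? The forecaster reasoned that C4 could reach H1 only if the angle at C8 bent strongly, and it expected that bending to cost energy. It thought of related decarbonylations of unsaturated aldehydes as its reference. The small ring and the bent alkyne should, in the forecaster's view, push this case above them.

And the look of the transition state? The forecaster expected the two sides to lie close in enthalpy. The forecaster argued that making carbon monoxide would offset the lost carbon-carbon single bond and the change from alkyne to allene. It concluded that the transition state would be central.

What about the hydrogen? The forecaster thought that a hydrogen handed between two carbons in so small a ring would sit closer to its donor C1. It expected a stretched C1-H1 and a longer contact to C4.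

The data set of Grambow, Pattanaik and Green gives the saddle point and the energies at ωB97X-D3/def2-TZVP: enthalpies in the gas phase, each side as the set optimised it, the molecules of a side together as one complex. Ours, at B3LYP-D3(BJ)/def2-SVP on the set's geometries, are the bond orders (Wiberg, IAO basis), the IAO charges and any energy named at that level. The set checked that the motion of the imaginary mode fits the bonds that change, and it reports no path followed down from the saddle point.

Begin with the geometry. The formyl bond to hydrogen shows a C1-H1 distance of 1.11 Å in the reactant. At the saddle point the optimised structure has a C1-H1 distance of 1.42 Å at the transition state. On this breaking bond: the forecast of 1.30 Å for C1-H1 came out 0.12 Å too short, which counts as a hit. Where is the hydrogen with respect to its new partner? The same structure has a C4-H1 distance of 1.40 Å. The forecast of 1.55 Å for C4-H1 came out 0.15 Å too long, which counts as a hit. Set the two side by side: C4-H1 at the transition state, 1.40 Å, and C1-H1, 1.42 Å, are about the same. The carbon-carbon bond that breaks shows a C7-C1 distance of 1.52 Å in the reactant and a C7-C1 distance of 1.96 Å at the transition state.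

How far has each bond come in bond order? For the hydrogen's two bonds, C4-H1 stands at 43% of its change in bond order, and C1-H1 stands at 47% of its change in bond order. For the bond to the departing carbon, C7-C1 stands at 48% of its change in bond order. Over all of them, the three forming and breaking bonds have made 46% of their change in bond order on average. As for the position of the saddle point, the blind forecast that the transition state would be central holds: the transition state is central.

Now the energies. Between the two sides the calculation finds a reaction energy that comes to -2.3 kcal/mol. For the way back there is a reverse barrier of 47.6 kcal/mol above the products' complex. How high is the forward climb? The saddle point stands at a barrier of 45.4 kcal/mol above the reactant. Here the blind forecast of 56.0 kcal/mol for the barrier came out 10.6 kcal/mol too high.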